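`CC[C@@H:3]([CH2:4]C(F)(F)F)[N+:1](C)(C)[O-:8]>>CC/[CH:3]=[CH:4]\C(F)(F)F.C[N:1](C)[OH:8]`

`CC[C@H:3]([CH2:4]C(F)F)[N+:1](C)(C)[O-:8]>>CC/[CH:3]=[CH:4]\C(F)F.C[N:1](C)[OH:8]`

The two reactions drawn here belong to one class: read from left to right, each is a Cope elimination.

One atom is the single change between the two structures: the trifluoromethyl member carries three fluorines on the carbon bonded to C4, and the difluoromethyl member carries two fluorines and a hydrogen there. Each starting molecule is an amine oxide. N1 bears two methyl groups, O8 and C3, with a positive formal charge on N1 and a negative one on O8. C3 also bears an ethyl group and a hydrogen, and it is bonded to C4, which holds H4.

The bond changes are the same in both reactions. The H4-O8 bond forms. The H4-C4 bond breaks, and the C3-N1 bond breaks. C4-C3 rises to a double bond. The group that differs is attached directly to C4, an atom that gives up H4 and becomes one end of the new double bond.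

Each reaction gives two product molecules. One is dimethylhydroxylamine, the same in both, with the former H4 on O8. The other is an alkene with the ethyl group on C3: the trifluoromethyl member's has a trifluoromethyl group on C4, and the difluoromethyl member's has a difluoromethyl group there.

Gaps of 1.0 kcal/mol or less are left uncalled; both members' barriers are counted from the reactant at its lowest located minimum; both kinds of energy rest on the geometries computed at B3LYP-D3(BJ)/def2-SVP, and the harmonic frequencies are computed there too; every barrier below is computed at B3LYP-D3(BJ)/def2-SVP in the gas phase; to get the zero-point-corrected energy, the harmonic vibrations' zero-point energy is added to the electronic energy.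

For the trifluoromethyl member the barrier in electronic energy is 12.6 kcal/mol, for the difluoromethyl member it is 14.5 kcal/mol; between the two lies a gap of 1.9 kcal/mol, the trifluoromethyl member being the lower.

The trifluoromethyl member comes to a barrier of 8.6 kcal/mol in the zero-point-corrected energy, the difluoromethyl member to one of 10.3 kcal/mol: the two lie 1.7 kcal/mol apart, and the trifluoromethyl member has the lower barrier.

From electronic energy to the zero-point-corrected energy the trifluoromethyl member's barrier moves by -4.0 kcal/mol and the difluoromethyl member's by -4.2 kcal/mol; the gap, the difluoromethyl member's barrier less the trifluoromethyl member's, goes from +1.9 kcal/mol to +1.7 kcal/mol: a move of 0.2 kcal/mol.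

Over 65 counted pairs, made of 82 reactions of this class, a barrier's move has a median size of 4.3 kcal/mol, a gap's move one of 0.4 kcal/mol, and eight of ten gaps move by no more than 0.7 kcal/mol; the order that is called in electronic energy, in 57 pairs, stands in the zero-point-corrected energy in 56, is turned round in none and is too close to call in 1; this pair is one of those counted.

As for a further pair of this class, what the gap is in electronic energy serves as the estimate in the zero-point-corrected energy, and eight of ten stay within 0.7 kcal/mol of that; a single barrier is another matter: its median move, 4.3 kcal/mol, is at least twice the gap's, 0.4 kcal/mol; what is counted is what the change of the kind of energy does to a pair's gap, not the error of the harmonic treatment.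

For this pair the gap's move is 0.2 kcal/mol: within the 0.7 kcal/mol that covers eight cases of ten; and the order stands: the lower barrier is the trifluoromethyl member's in electronic energy and in the zero-point-corrected energy.

How often such an estimate holds was counted on some computed cases of the class; for further cases it may hold less often.

Outside that comparison, on the same geometries, the more reliable ωB97M-V/def2-TZVP gives electronic barriers of 19.0 kcal/mol for the trifluoromethyl member and 22.1 kcal/mol for the difluoromethyl member.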